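What does it take to join a cyclohexyl radical to the methylene carbon of an alkene? The reaction as drawn is `C1(=C[C@@H](O[C:4](=[CH2:8])C(O)=O)[C@@H]2OC2=C1)C(O)=O.C1C[CH:1]CCC1>>C1(C=C2[C@H]([C@@H](C=1)O[C:4]([CH2:8][CH:1]1CCCCC1)C(=O)O)O2)C(=O)O`. The drawing shows an attack of a carbon radical at the methylene end of an alkene that bears a carbonyl group.

The structures show what has to change. C1 is the radical carbon of the cyclohexyl ring, and it carries one hydrogen. C8 carries two hydrogens and is double-bonded to C4. C4 bears a carboxylic acid group and an ether oxygen. That oxygen joins a six-membered ring, which holds a second carboxylic acid group and a fused three-membered ring containing oxygen. One new bond appears, C8-C1, and no bond breaks. C8-C4 becomes a single bond, and in the drawn product the radical centre stands on C4.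

Two questions of geometry are open: how long is the forming bond at the saddle point, and how far has C8-C4 stretched there? In the reactant, the alkene has C8-C4 measuring 1.33 Å at the start of the path. The transition state has a C8-C1 length of 2.39 Å in the transition state and a C8-C4 distance of 1.35 Å at the transition state. The product has a C8-C1 length of 1.55 Å at the product end and a C8-C4 distance of 1.49 Å at the path's end.

Now the energies. Here, counting starts at the complex of the two partners, in gas-phase free energy (298 K, 1 atm, low modes treated after Grimme). Both energies and geometries were produced by OrbMol v2, a neural network potential.

How high is the climb to that transition state? The computation returns a barrier that comes to 6.3 kcal/mol. And where does the step finish? The computed step has a -26.3 kcal/mol reaction energy between the minima at either end. The start is one located arrangement of the partners, in one conformer, which need not be the lowest. The potential mimics ωB97M-V in def2-TZVPD.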